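`N#CC[N:5]=[N+:6]=[N-:1].CS[C:8]#[CH:2]`

The bonds N5-C8 and N1-C2 have to be made in `N#CC[N:5]=[N+:6]=[N-:1].CS[C:8]#[CH:2]>>CS[c:8]1[n:5](CC#N)[n:6][n:1][cH:2]1`: what becomes of the other bonds between the reacting atoms, what sits on those atoms, and what barrier does the step carry? The step drawn here, read from left to right, is a 1,3-dipolar cycloaddition of an azide to an alkyne.

The azide `N#CC[N:5]=[N+:6]=[N-:1]` is a chain of three nitrogens. N5 is the end bonded to carbon: it carries a methylene group, and that methylene carries a cyano group, so the substituent is cyanomethyl. N6 stands in the middle of the chain with a formal positive charge, and N1 is the free end with a formal negative charge. N5-N6 and N6-N1 are both drawn as double bonds. The alkyne `[CH:2]#[C:8]SC` is terminal: C2 carries a hydrogen, and C8 carries a sulfur atom with a methyl group on it, a methylthio group. C8-C2 is drawn as a triple bond.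

N5 of the azide joins C8, the carbon with the sulfur, and N1 joins C2, the carbon with the hydrogen. These are the two bonds that form, and none breaks. N5-N6, N6-N1 and C8-C2 all stay in place and go down in order. At the saddle point the reacting atoms form a ring of five atoms.

The product `CS[c:8]1[cH:2][n:1][n:6][n:5]1CC#N` is a triazole, a five-membered ring of three nitrogens and two carbons, closed by the new bonds N5-C8 and N1-C2. In it N5 bears the cyanomethyl group, C8 the methylthio group and C2 its hydrogen, so the two substituents stand on neighbouring ring atoms.

Barriers from the separated molecules, in electronic energy, in the gas phase, on geometries optimised at B3LYP-D3(BJ)/def2-SVP. This step's barrier is 11.5 kcal/mol at B3LYP-D3(BJ)/def2-SVP and 15.2 kcal/mol at B3LYP-D3(BJ)/def2-TZVP: it moves by +3.7 kcal/mol. For that change the class's median is +3.6 kcal/mol over 131 steps computed alike; eight of ten lie between +3.0 kcal/mol and +4.9 kcal/mol; this step lies inside that span. A next step of this class computed alike: its barrier at B3LYP-D3(BJ)/def2-SVP plus the class's median, give or take 1.3 kcal/mol, is what to expect at B3LYP-D3(BJ)/def2-TZVP: it held in eight of ten or more of these steps. This step's own sum, 15.1 kcal/mol, misses its barrier at B3LYP-D3(BJ)/def2-TZVP by 0.1 kcal/mol: within the allowance; with nothing added the two barriers lie 3.7 kcal/mol apart; this step is itself among the 131 steps counted.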